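`C1CCC(CC[S@@H+:9][SiH2-:5])C1>>C1CCC(CC[S:9][SiH3:5])C1`

`Fc1ccccc1CC[S@H+:9][SiH2-:5]>>Fc1ccccc1CC[S:9][SiH3:5]`

The two reactions drawn here belong to one class: read from left to right, each is a shift of a hydrogen from sulfur to silicon in the Lewis adduct of a silylene with a single thiol molecule, the second half of the insertion into the S-H bond, computed in the gas phase.

Both reactants share one core: S9 bears a positive formal charge and three bonds, to H9, to Si5 and to a chain of two methylene carbons, while Si5 bears a negative formal charge and two hydrogens of its own besides its bond to S9. In both reactions the Si5-H9 bond forms and the S9-H9 bond breaks. The one group that differs stands at the other end of the chain. The cyclopentyl member ends there in a saturated five-membered carbon ring, joined to the chain through one ring carbon. The 2-fluorophenyl member ends in a benzene ring, joined in the same way, with a fluorine atom on the ring carbon adjacent to the point of attachment. This group is bonded neither to S9 or Si5 nor to the methylene carbon next to S9; the second methylene carbon carries it, so two carbons lie between the group and S9. It passes into the product unchanged. Each product is neutral: S9 has two bonds, to Si5 and to the chain, and Si5 has three hydrogens, the former H9 among them.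

The zero of both barriers is the reactant at its lowest located minimum; no lower barrier is named where the two lie within 1.0 kcal/mol; each structure is the one optimised in the gas phase, with the solvent model added by a single-point calculation; the kind of energy and the level stay the same throughout: electronic energy, at B3LYP-D3(BJ)/def2-SVP. The cyclopentyl member's barrier stands at 15.4 kcal/mol and the 2-fluorophenyl member's at 18.9 kcal/mol in the gas phase: the cyclopentyl member has the lower barrier, by 3.5 kcal/mol. In a conductor-like polarizable continuum model of toluene, the cyclopentyl member has a barrier of 18.1 kcal/mol and the 2-fluorophenyl member one of 20.6 kcal/mol, a gap of 2.5 kcal/mol with the cyclopentyl member as the lower. The barriers move by +2.7 kcal/mol for the cyclopentyl member and by +1.7 kcal/mol for the 2-fluorophenyl member between the gas phase and the conductor-like model of toluene; with its sign, as the 2-fluorophenyl member's barrier less the cyclopentyl member's, the gap reads +3.5 kcal/mol and then +2.5 kcal/mol: a move of 1.0 kcal/mol. For the 123 pairs counted in this class, which 117 reactions make up, the median size of a barrier's move is 2.1 kcal/mol, that of a gap's move 0.2 kcal/mol; 0.4 kcal/mol or less is the move of eight gaps in ten; the order that is called in the gas phase, in 50 pairs, stands in the conductor-like model of toluene in 43, is turned round in none and is too close to call in 7; this pair is among those counted. For a further pair of this class, the gap in the conductor-like model of toluene is estimated as the gap in the gas phase, plus or minus 0.4 kcal/mol in eight cases of ten; the barriers themselves move at least twice as far: 2.1 kcal/mol in the median against 0.2 kcal/mol; none of these numbers says how accurate the continuum model is. With 1.0 kcal/mol, the move of this pair's gap lies beyond the allowance of 0.4 kcal/mol; the order of the two holds, with the cyclopentyl member the lower in the gas phase as in the conductor-like model of toluene.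

How often such an estimate holds was counted on some computed cases of the class; for further cases it may hold less often.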